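Think of a chemist handed a drawing and nothing else. The forecaster saw the structures, the bonds that change, the level and the medium, and it saw no number of the calculation. The step as drawn is `C[c:7]1[n:8][n:9][n:2](-c2cccc(C3OCCO3)c2)[n:3]1>>C[C:7]#[N+:3][N-:2]c1cccc(C2OCCO2)c1.[N:8]#[N:9]`. The step drawn here, read from left to right, is a loss of dinitrogen from a 2,5-disubstituted tetrazole to a nitrile imine.

On the left stands a five-membered ring of one carbon and four nitrogens. C7 carries a methyl group. N2 carries a benzene ring, and that benzene ring bears a dioxolane at its meta position. Going round the ring, C7 is bonded to N8 and N3, N8 to N9, N9 to N2, and N2 to N3. Two bonds break, C7-N8 and N2-N9. That cuts out N8 and N9 as a molecule of dinitrogen, and it leaves the chain of C7, N3 and N2, with a formal plus on N3 and a formal minus on N2.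

The forecaster reasoned that the barrier would have to pay for giving up a stable ring and for building a high-energy dipole. It reasoned that the dinitrogen triple bond would repay that cost, but that the repayment would come mainly behind the transition state. The methyl group on C7 should offer little help to the developing nitrile carbon. The forecaster thought that the aryl group on N2 would ease the barrier slightly, and that the remote dioxolane would play no real part. The forecaster concluded with one figure for the barrier.

For the geometry the forecaster judged that C7-N8 would be stretched the further of the two, since the carbon end would gain the most from building the nitrile triple bond. It reasoned, mistakenly, that a carbon-nitrogen single bond of this type would be weaker than the nitrogen-nitrogen bond beside the aryl group; as a rule, a carbon-nitrogen single bond is stronger than a nitrogen-nitrogen one. The forecaster expected N2-N9 to trail, with a separate length guessed for each bond. The forecaster reasoned that both bonds would be stretched to a like degree at the saddle point. It concluded that the transition state would be central.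

So much for the drawing; now the calculation. Barriers are counted from the minimum at the reactant end of the path; unless something else is named they are given in enthalpy, in the gas phase, at M06-2X/def2-TZVP//B3LYP-D3(BJ)/def2-SVP.

How high is the climb? On the geometries optimised at B3LYP-D3(BJ)/def2-SVP, the saddle point's and those of the minima on both sides, the barrier in enthalpy above the minimum at the reactant end of the path in the gas phase comes to 36.2 kcal/mol at B3LYP-D3(BJ)/def2-SVP, 35.6 kcal/mol at B3LYP/6-31G(d), 42.3 kcal/mol at PBE0-D3(BJ)/def2-TZVP, 43.1 kcal/mol at ωB97X-D/6-311+G(d,p) and 42.3 kcal/mol at M06-2X/def2-TZVP. The blind forecast of 38.0 kcal/mol for the barrier in enthalpy above the minimum at the reactant end of the path at M06-2X/def2-TZVP//B3LYP-D3(BJ)/def2-SVP in the gas phase was 4.3 kcal/mol too low.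

Where does the far end of the path lie? The step carries a reaction energy of 13.8 kcal/mol in enthalpy between the minima at the two ends of the path at M06-2X/def2-TZVP//B3LYP-D3(BJ)/def2-SVP in the gas phase.

Continuum media come into the calculation as well. Going from the gas phase to a conductor-like polarizable continuum model of acetonitrile at B3LYP-D3(BJ)/def2-SVP, in electronic energy, moves the barrier, counted from the reactant at its lowest located minimum, by 1.0 kcal/mol, which counts as about the same, and going from the gas phase to the SMD (solvation model based on density) continuum model of acetonitrile at B3LYP-D3(BJ)/def2-SVP, in electronic energy, raises the barrier, counted from the reactant at its lowest located minimum, by 1.7 kcal/mol. Next, going from the gas phase to a conductor-like polarizable continuum model of toluene at B3LYP-D3(BJ)/def2-SVP, in electronic energy, moves the barrier, counted from the reactant at its lowest located minimum, by 0.6 kcal/mol, which counts as about the same, and going from the gas phase to the SMD (solvation model based on density) continuum model of toluene at B3LYP-D3(BJ)/def2-SVP, in electronic energy, raises the barrier, counted from the reactant at its lowest located minimum, by 1.3 kcal/mol.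

Back to the ring and its two breaking bonds. Take the carbon side: the path runs from C7-N8 measuring 1.36 Å at the reactant end of the path to C7-N8 measuring 1.78 Å at the transition state. The forecast of 2.05 Å for C7-N8 was 0.27 Å too long.

The bond on the aryl side goes from N2-N9 measuring 1.33 Å at the reactant end of the path to N2-N9 measuring 2.19 Å at the transition state. The forecast of 1.85 Å for N2-N9 was 0.34 Å too short.

Lengths are one measure and bond orders another. By bond order is meant the Wiberg bond order in the IAO basis, by charge the IAO charge, at B3LYP-D3(BJ)/def2-SVP. The bond order of N2-N9 at the transition state, 0.31, is smaller than that of C7-N8, 0.54. The two links drawn as triple bonds on the right stand at C7-N3 with a bond order of 1.91 at the transition state and N9-N8 with a bond order of 2.51.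

The charges on the ring atoms can be followed the same way. The carbon goes from C7 with a charge of 0.19 e at the reactant end of the path to C7 with a charge of 0.13 e at the transition state. The atom bearing the aryl group goes from N2 with a charge of 0.15 e at the reactant end of the path to N2 with a charge of -0.18 e at the transition state.

How far have the breaking bonds come at the saddle point? C7-N8 has covered 60% of the way to its product bond order, and N2-N9 has covered 76% of the way to its product bond order. The two breaking bonds have made 68% of their change in bond order on average. The step has a synchronicity of 0.88 at the transition state. Along the path the bonds change in one stage, and along the path N2-N9 changes before C7-N8. The blind forecast that the transition state would be central does not hold: the transition state is late.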